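The ring to keep in view holds six reacting atoms at the saddle point, and the drawn reaction names them: `C/[CH:1]=[CH:4]/[CH:3]=[CH2:8].O=C1C=CC(=O)[CH:2]=[C:7]1Br>>C[C@@H:1]1[CH:4]=[CH:3][CH2:8][C@H:2]2C(=O)C=CC(=O)[C@@:7]12Br`. Going round it: C1, C4, C3, C8, C2, C7, and back to C1. The step drawn here, read from left to right, is a Diels-Alder reaction.

Reading the left side: C1 carries the methyl group and is double-bonded to C4, C3 is double-bonded to the methylene end C8, and a single bond joins C4 and C3. In the other partner, C2 carries one hydrogen and C7 carries the bromine. They are double-bonded to each other inside a ring of six carbons, and each of them is bonded to a carbonyl carbon of that ring.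

Reading the right side: C8-C2 forms and C1-C7 forms, so a new ring closes onto the old one. C3-C4 rises to a double bond. C8-C3 drops to a single bond. C4-C1 drops to a single bond. C2-C7 drops to a single bond. The shape of this saddle point is exo.

The saddle point and the minima on both sides were optimised at B3LYP-D3(BJ)/def2-SVP in the gas phase. Every other level here is a single point on those structures, so only the energies differ and the atoms stay where they are. Open questions for this one saddle point: how high is the barrier at the geometry's own level? What does B3LYP-D3(BJ)/def2-TZVP do to it, with the basis set changed and the functional kept? What does ωB97X-D/def2-SVP do, with the functional changed and the basis set kept? Where does PBE0-D3(BJ)/def2-TZVP place it? And what is the reaction energy at each of these levels?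

The level is B3LYP-D3(BJ)/def2-SVP in the gas phase and the energies are given in electronic energy, unless something else is named; a barrier is counted from the separated molecules. Shifts go down in my notes ahead of the barriers. Take the change of basis set to start with: with B3LYP-D3(BJ)/def2-SVP as the reference, B3LYP-D3(BJ)/def2-TZVP//B3LYP-D3(BJ)/def2-SVP gives a barrier, counted from the separated molecules, that is 4.2 kcal/mol higher, in electronic energy in the gas phase. Now the change of functional on the original basis set: with B3LYP-D3(BJ)/def2-SVP as the reference, ωB97X-D/def2-SVP//B3LYP-D3(BJ)/def2-SVP gives a barrier, counted from the separated molecules, that is 4.2 kcal/mol higher, in electronic energy in the gas phase.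

Now the barriers themselves, starting from the geometry's own level, where the calculation has a barrier of 6.7 kcal/mol above the separated molecules, in electronic energy at B3LYP-D3(BJ)/def2-SVP in the gas phase. With the basis set changed, the saddle point stands at a barrier of 10.9 kcal/mol above the separated molecules, in electronic energy at B3LYP-D3(BJ)/def2-TZVP//B3LYP-D3(BJ)/def2-SVP in the gas phase. A different functional on that same basis set brings a barrier of 7.8 kcal/mol above the separated molecules, in electronic energy at PBE0-D3(BJ)/def2-TZVP//B3LYP-D3(BJ)/def2-SVP in the gas phase. The remaining level has a barrier of 10.9 kcal/mol above the separated molecules, in electronic energy at ωB97X-D/def2-SVP//B3LYP-D3(BJ)/def2-SVP in the gas phase.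

On to the other end of the path, the product `C[C@@H]1C=CC[C@H]2C(=O)C=CC(=O)[C@@]12Br` with its two new bonds, set against the two reactants. Here the computed starting entry is a reaction energy between the separate, relaxed molecules of the two sides, in electronic energy at B3LYP-D3(BJ)/def2-SVP in the gas phase that comes to -40.6 kcal/mol. Next in my notes stands a reaction energy between the separate, relaxed molecules of the two sides, in electronic energy at B3LYP-D3(BJ)/def2-TZVP//B3LYP-D3(BJ)/def2-SVP in the gas phase that comes to -31.8 kcal/mol. Then comes a reaction energy between the separate, relaxed molecules of the two sides, in electronic energy at PBE0-D3(BJ)/def2-TZVP//B3LYP-D3(BJ)/def2-SVP in the gas phase that comes to -42.7 kcal/mol. The remaining entry is a reaction energy between the separate, relaxed molecules of the two sides, in electronic energy at ωB97X-D/def2-SVP//B3LYP-D3(BJ)/def2-SVP in the gas phase that comes to -48.4 kcal/mol.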